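In `c1cc([C:9]#[N+:2][CH-:8][C:5]2=[C:6]([CH3:1])CCC2)ccn1>>c1cc(/[CH:9]=[N:2]/[CH:8]=[C:5]2/CCC[C:6]2=[CH2:1])ccn1` the bond to be made is H1-C9 and the bond to be broken is H1-C1. As drawn, from left to right, this step is a [1,6] shift of hydrogen from a methyl group, cis to the dipole on the far carbon of the vinyl group, to the nitrile carbon of a C-vinyl nitrile ylide, giving a 2-azatriene. H1 passes from the methyl carbon C1 to the nitrile carbon C9, the two ends of the chain C1, C6, C5, C8, N2, C9. In the reactant `[CH3:1][C:6]1=[C:5]([CH-:8][N+:2]#[C:9]c2ccncc2)CCC1` the formal positive charge stands on N2 and the formal negative charge on C8, which carries one hydrogen. C9 carries no hydrogen; it is joined to N2 by a triple bond and to a pyridine ring at the carbon opposite the ring nitrogen. C5 and C6 are the two alkene carbons of a cyclopentene ring, closed by three methylene groups. C5 bears C8, and C6 bears the methyl group, whose carbon C1 holds H1 and two other hydrogens. In the product `[CH2:1]=[C:6]1CCC/[C:5]1=[CH:8]/[N:2]=[CH:9]/c1ccncc1` no formal charge remains. C9 now holds the former H1 beside the pyridine ring, and its triple bond to N2 is drawn as a double bond. C1-C6 rises to a double bond, which makes C1 a methylene end outside the five-membered ring. C5-C8 rises to a double bond, and C6-C5 drops to a single bond. C5 and C6, neighbours in the ring, each carry an exocyclic double bond in the product. All barriers rest on electronic energies from B3LYP-D3(BJ)/def2-SVP; the structures are the gas-phase ones throughout, and a solvent model is laid on them in single-point calculations; a barrier is counted from the reactant at its lowest located minimum. This step has a barrier of 15.7 kcal/mol in a conductor-like polarizable continuum model of acetonitrile and one of 16.1 kcal/mol in the SMD (solvation model based on density) continuum model of acetonitrile, a shift of +0.4 kcal/mol with the change of model. Among the steps counted for the class, 166 in all, this change of model moves the barrier by +0.6 kcal/mol in the median; +0.5 kcal/mol to +0.8 kcal/mol covers eight of ten steps; this step belongs to those counted and lies below that span. Should a further step of the class come up, its barrier in the conductor-like model of acetonitrile plus 0.6 kcal/mol stands for the one in the SMD model of acetonitrile, the margin being 0.2 kcal/mol, the span's greatest distance from the median; no error of a continuum model is in that margin, only the spread of the shift. For the step at hand, 15.7 kcal/mol plus 0.6 kcal/mol gives 16.3 kcal/mol; in the SMD model of acetonitrile the calculation finds 16.1 kcal/mol; the two lie 0.2 kcal/mol apart, inside the margin; the barrier in the conductor-like model of acetonitrile, left as it is, lies 0.4 kcal/mol from the value computed in the SMD model of acetonitrile; the margin goes by the span's longer side, so a step past the end that lies nearer the median may still be inside it.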